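`F[C:7]([CH:6]=[CH2:2])=[CH2:1].O=C1OCC[C:3]1=[CH2:4]`

The bonds change in a ring of six atoms: C1, C7, C6 and C2 from the fluorinated diene `F[C:7]([CH:6]=[CH2:2])=[CH2:1]`, and C3 and C4 from the methylene lactone `O=C1OCC[C:3]1=[CH2:4]`. Two bonds form. C2-C3 is a new bond at the ring carbon of the lactone, and C1-C4 is a new bond at its methylene end. Within the diene, C2-C6 drops to a single bond and C7-C1 drops to a single bond, while C6-C7 rises to a double bond. In the lactone, C3-C4 drops to a single bond. C3 already belongs to the five-membered lactone ring, so the product `O=C1OCC[C@@:3]12[CH2:2][CH:6]=[C:7](F)[CH2:1][CH2:4]2` is a spiro compound, a cyclohexene that shares one carbon with the lactone. The fluorine stays on C7, at the new double bond. The transition state treated is the exo one.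

How high is the climb to this saddle point? And from where is it counted, at which level, in which medium? A convention comes before any number: the level is ωB97M-V/def2-TZVP//B3LYP-D3(BJ)/def2-SVP in the gas phase and the energies are given in electronic energy, unless something else is named; a barrier is counted from the separated molecules.

On that footing the calculation gives a barrier in electronic energy above the separated molecules at ωB97M-V/def2-TZVP//B3LYP-D3(BJ)/def2-SVP in the gas phase that comes to 18.4 kcal/mol.

Is there a second starting point for the count? For the same saddle point the computed result is a barrier in electronic energy above the complex of the two partners at ωB97M-V/def2-TZVP//B3LYP-D3(BJ)/def2-SVP in the gas phase that comes to 21.4 kcal/mol.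

How far apart do the two starting points lie at the level of the geometry itself? There, counted from the complex of the two partners the barrier in electronic energy at B3LYP-D3(BJ)/def2-SVP in the gas phase is 4.4 kcal/mol higher than counted from the separated molecules. The depth of the complex is no sharp number here: in a double-zeta basis close partners borrow each other's basis functions, and that lowers both the complex and the transition state by a few kcal/mol against the separated molecules.

Next comes the level of theory, with the geometries left untouched. Set side by side, with the saddle point and the minima on both sides kept as optimised at B3LYP-D3(BJ)/def2-SVP, the barrier in electronic energy above the separated molecules in the gas phase comes to 11.6 kcal/mol at B3LYP-D3(BJ)/def2-SVP, 20.9 kcal/mol at B3LYP/6-31G(d), 15.0 kcal/mol at B3LYP-D3(BJ)/def2-TZVP, 14.2 kcal/mol at M06-2X/6-31G(d) and 18.4 kcal/mol at ωB97M-V/def2-TZVP.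

Against the geometry's own level the shifts read as follows. Going from B3LYP-D3(BJ)/def2-SVP to B3LYP/6-31G(d)//B3LYP-D3(BJ)/def2-SVP, in electronic energy in the gas phase, raises the barrier, counted from the separated molecules, by 9.3 kcal/mol. Going from B3LYP-D3(BJ)/def2-SVP to B3LYP-D3(BJ)/def2-TZVP//B3LYP-D3(BJ)/def2-SVP, in electronic energy in the gas phase, raises the barrier, counted from the separated molecules, by 3.4 kcal/mol. Going from B3LYP-D3(BJ)/def2-SVP to M06-2X/6-31G(d)//B3LYP-D3(BJ)/def2-SVP, in electronic energy in the gas phase, raises the barrier, counted from the separated molecules, by 2.7 kcal/mol.

What does a surrounding medium do to the count? For the toluene models, going from the gas phase to a conductor-like polarizable continuum model of toluene at B3LYP-D3(BJ)/def2-SVP, in electronic energy, moves the barrier, counted from the separated molecules, by 0.1 kcal/mol, which counts as about the same, and going from the gas phase to the SMD (solvation model based on density) continuum model of toluene at B3LYP-D3(BJ)/def2-SVP, in electronic energy, moves the barrier, counted from the separated molecules, by 0.0 kcal/mol, which counts as about the same. For the acetonitrile models, going from the gas phase to a conductor-like polarizable continuum model of acetonitrile at B3LYP-D3(BJ)/def2-SVP, in electronic energy, moves the barrier, counted from the separated molecules, by 0.2 kcal/mol, which counts as about the same, and going from the gas phase to the SMD (solvation model based on density) continuum model of acetonitrile at B3LYP-D3(BJ)/def2-SVP, in electronic energy, moves the barrier, counted from the separated molecules, by 0.3 kcal/mol, which counts as about the same.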